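Notes to self on this nitrone step. Reaction as drawn: `C=C/[CH:2]=[N+:9](/C)[O-:1].COC[C:6](C)=[CH2:5]>>C=C[C@H:2]1[N:9](C)[O:1][CH2:5][C@:6]1(C)COC`. Bonds to make: C2-C6 and O1-C5. C2-N9 drops to a single bond, and C6-C5 drops to a single bond.

Reading the structures: N9 carries the formal positive charge and a methyl group, O1 the formal negative charge, and C2 a vinyl group that stays as drawn on the product side. On the alkene, C5 is the methylene end, while C6 bears a methyl group and a methoxymethyl group. The product has a five-membered ring, running C2, N9, O1, C5, C6, with C6 now bonded to four carbons. As drawn, from left to right, this step is a 1,3-dipolar cycloaddition of a nitrone to an alkene.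

The saddle point and the minima on both sides were optimised at B3LYP-D3(BJ)/def2-SVP in the gas phase. Every other level here is a single point on those geometries. At the saddle point, the reacting atoms form a ring of five atoms, and the transition state is exo, with methyl as the reference group.

Open questions: how far does the barrier shift at each other level, how high is it at each one, and what is the reaction energy at each?

Convention for these notes: the level is B3LYP-D3(BJ)/def2-SVP in the gas phase, the energies are given in electronic energy and a barrier is counted from the separated molecules, unless something else is named.

Shifts come first. Basis set alone, same functional: with B3LYP-D3(BJ)/def2-SVP as the reference, B3LYP-D3(BJ)/6-31G(d)//B3LYP-D3(BJ)/def2-SVP moves the barrier, counted from the separated molecules, by no more than 0.4 kcal/mol, in electronic energy in the gas phase: the two values count as about the same. Now a new functional on the reference basis set: with B3LYP-D3(BJ)/def2-SVP as the reference, ωB97X-D/def2-SVP//B3LYP-D3(BJ)/def2-SVP gives a barrier, counted from the separated molecules, that is 1.6 kcal/mol higher, in electronic energy in the gas phase. That functional again, with another basis set: with B3LYP-D3(BJ)/def2-SVP as the reference, ωB97X-D/6-311+G(d,p)//B3LYP-D3(BJ)/def2-SVP gives a barrier, counted from the separated molecules, that is 4.9 kcal/mol higher, in electronic energy in the gas phase. New functional and new basis set at once: with B3LYP-D3(BJ)/def2-SVP as the reference, PBE0-D3(BJ)/def2-TZVP//B3LYP-D3(BJ)/def2-SVP gives a barrier, counted from the separated molecules, that is 3.7 kcal/mol higher, in electronic energy in the gas phase. Final level of the round: with B3LYP-D3(BJ)/def2-SVP as the reference, ωB97M-V/def2-TZVP//B3LYP-D3(BJ)/def2-SVP gives a barrier, counted from the separated molecules, that is 4.5 kcal/mol higher, in electronic energy in the gas phase.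

Now the barriers themselves, in the same order of levels. The reference level has a 15.1 kcal/mol barrier at B3LYP-D3(BJ)/def2-SVP in the gas phase, in electronic energy, above the separated molecules, and beside it stands a 14.7 kcal/mol barrier at B3LYP-D3(BJ)/6-31G(d)//B3LYP-D3(BJ)/def2-SVP in the gas phase, in electronic energy, above the separated molecules. Next come a 16.7 kcal/mol barrier at ωB97X-D/def2-SVP//B3LYP-D3(BJ)/def2-SVP in the gas phase, in electronic energy, above the separated molecules and a 20.0 kcal/mol barrier at ωB97X-D/6-311+G(d,p)//B3LYP-D3(BJ)/def2-SVP in the gas phase, in electronic energy, above the separated molecules. The round closes with an 18.8 kcal/mol barrier at PBE0-D3(BJ)/def2-TZVP//B3LYP-D3(BJ)/def2-SVP in the gas phase, in electronic energy, above the separated molecules and a 19.6 kcal/mol barrier at ωB97M-V/def2-TZVP//B3LYP-D3(BJ)/def2-SVP in the gas phase, in electronic energy, above the separated molecules.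

Reaction energies, same order again. The reference level has a -22.2 kcal/mol reaction energy at B3LYP-D3(BJ)/def2-SVP in the gas phase, in electronic energy, between the separate, relaxed molecules of the two sides, and beside it stands a -22.9 kcal/mol reaction energy at B3LYP-D3(BJ)/6-31G(d)//B3LYP-D3(BJ)/def2-SVP in the gas phase, in electronic energy, between the separate, relaxed molecules of the two sides. Next come a -30.2 kcal/mol reaction energy at ωB97X-D/def2-SVP//B3LYP-D3(BJ)/def2-SVP in the gas phase, in electronic energy, between the separate, relaxed molecules of the two sides and a -25.1 kcal/mol reaction energy at ωB97X-D/6-311+G(d,p)//B3LYP-D3(BJ)/def2-SVP in the gas phase, in electronic energy, between the separate, relaxed molecules of the two sides. The round closes with a -23.4 kcal/mol reaction energy at PBE0-D3(BJ)/def2-TZVP//B3LYP-D3(BJ)/def2-SVP in the gas phase, in electronic energy, between the separate, relaxed molecules of the two sides and a -27.9 kcal/mol reaction energy at ωB97M-V/def2-TZVP//B3LYP-D3(BJ)/def2-SVP in the gas phase, in electronic energy, between the separate, relaxed molecules of the two sides.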